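`O=C1OC(=C2CCCCC2)C(=O)N1c1cc[c:1]([I:4])cc1.[Cu:3]<-1([N:2]2CCCC2=O)<-[n]2ccccc2-c2cccc[n]21`

You asked what the copper does in this step, and the answer starts with what stays the same on both sides: the ligands on Cu3 remain attached, and the aryl group keeps its far end intact. That far end is a five-membered ring containing an oxygen, a nitrogen and two carbonyl groups, and a cyclohexylidene unit hangs from it by a carbon-carbon double bond.

Here is the step, an aryl iodide meeting a copper bipyridine complex: `O=C1OC(=C2CCCCC2)C(=O)N1c1cc[c:1]([I:4])cc1.[Cu:3]<-1([N:2]2CCCC2=O)<-[n]2ccccc2-c2cccc[n]21>>[Cu:3]<-1([N:2]2C(CCC2)=O)([c:1]2ccc(N3C(OC(C3=O)=C3CCCCC3)=O)cc2)(<-[n]2ccccc2-c2[n]1cccc2)[I:4]`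

What happens here is the cleavage of an aryl-halogen bond at a neutral copper complex, an oxidative addition. At the start Cu3 bears bipyridine and a deprotonated pyrrolidinone. The neural network potential OrbMol v2 yielded energies and coordinates. Read the labels on the drawing next. The benzene ring carries I4 at C1, and the nitrogen of the five-membered ring sits para to C1. N2 is the nitrogen of a five-membered lactam ring, with its carbonyl carbon attached directly to N2. As the drawing has it, Cu3-C1 and Cu3-I4 form, and C1-I4 breaks. In the final drawing, Cu3 carries C1, I4, N2 and the pair of bipyridine nitrogens. This is a single step of the cycle, from a complex taken as formed.

The drawing leaves some matters open, and each has a plain answer. How do the partners sit when the step begins? At the start the two drawn molecules form a single complex. Is the iodide already attached to the metal at that point? The aryl halide is not yet bound to Cu3 at the start, and its approach is part of the climb. Which spin state applies? The complex was taken as a singlet throughout.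

Now follow the atoms through the three points, beginning with the bond being cut. C1-I4 passes from 2.09 Å in the starting form to 2.43 Å at the top of the barrier and to 3.05 Å in the final form. Then turn to the new contacts on Cu3. Cu3-C1 is 2.05 Å at the top of the barrier and 1.90 Å in the final form. Cu3-I4 moves from 2.52 Å at the top of the barrier to 2.49 Å in the final form. The lactam nitrogen belongs in the picture as well. Cu3-N2 is 1.97 Å at the top of the barrier and 1.89 Å in the final form. Two angles at the metal complete the shape. At the top of the barrier the angle C1-Cu3-I4 is 63°, in the final form 87°. The angle N2-Cu3-C1 is 90° at the top of the barrier and 84° in the final form.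

Last come the energies. OrbMol v2 imitates ωB97M-V/def2-TZVPD, and a small network trained at this level on like steps corrected the electronic energies. The electronic energies hold no zero-point energy. Gas-phase electronic energy is meant, counted from the starting minimum, except where stated. The step demands a climb of 21.2 kcal/mol in electronic energy to the saddle point. A single conformer and arrangement of the partners was followed, and a lower one is not ruled out. Counted from the start, the final form is 16.6 kcal/mol higher in electronic energy. The final form then faces a barrier that comes to 4.6 kcal/mol in electronic energy for the way back. The free-energy picture gives 20.7 kcal/mol as the free energy of activation at 298 K and one atmosphere (low modes after Grimme). The thermal terms were taken from the uncorrected potential. In free energy at 298 K, end minus start is 15.0 kcal/mol. Copper holds one nitrogen of the chelating ligand only loosely at the end of this step.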